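When `CS[C:11]1=[CH:10][C@@H:4]2[CH:2]=[C:5](c3ccccc3)[C@H:3]1[C:7](=O)[O:8]2>>O=[C:7]=[O:8].CS[c:11]1[cH:3][c:5](-c2ccccc2)[cH:2][cH:4][cH:10]1` runs, do C3-C7 and C4-O8 have to break, and what becomes of the ring around them?

As drawn, from left to right, this step is a retro-Diels-Alder loss of carbon dioxide from the bicyclic adduct of a 2-pyrone and an alkyne.

Yes: C3-C7 and C4-O8 are the two bonds that break, and no new bond joins atoms that were apart. Start with the reactant, whose bridgehead carbons C3 and C4 are linked by three two-atom bridges. Each bridgehead bears one hydrogen. The first bridge is the ester unit: C7 is bonded to C3 and carries a carbonyl oxygen, and O8 links C7 to C4. The second bridge is the double bond between C5 and C2, with C5 bonded to C3 and bearing a phenyl group, and C2 bonded to C4 and bearing a hydrogen. The third bridge is the double bond between C11 and C10, with C11 bonded to C3 and bearing a methylthio group, and C10 bonded to C4 and bearing a hydrogen.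

The ester bridge leaves as carbon dioxide, in which C7-O8 rises to a double bond. The six carbons left behind make a new benzene ring: C3-C5, C3-C11, C2-C4 and C4-C10 gain double-bond character, and C5-C2 and C11-C10 give up their drawn double bonds to become ring bonds. In that ring, C3 and C4 each bear a hydrogen and hold neither oxygen nor a carbonyl carbon.

In this class one molecule passes through the saddle point; its barriers here are measured from the reactant at its lowest located minimum, at B3LYP-D3(BJ)/def2-SVP, gas phase, on that level's own geometries and harmonic frequencies. At absolute zero the vibrations still hold energy, the zero-point energy; its change up to the saddle point corrects the electronic barrier. With zero-point energy the barrier of this step reads 10.8 kcal/mol, in electronic energy 12.4 kcal/mol: they differ by the correction, -1.6 kcal/mol. 356 of this class's steps give a median correction of -1.7 kcal/mol; their middle four fifths span -1.9 kcal/mol to -1.5 kcal/mol; the step told here lies inside that range. With only the electronic barrier of a further step in hand: take off 1.7 kcal/mol, keep 0.2 kcal/mol as margin; at least four of five counted steps lay inside. The rule's answer for this step is 10.7 kcal/mol, the calculated barrier 10.8 kcal/mol; they part by 0.1 kcal/mol: inside the margin.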